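On the left of `C[N+:6](=[CH2:5])[N-:8]C(=O)C(F)(F)F.C/[CH:2]=[CH:9]/CO>>C[N:6]1[CH2:5][C@@H:9](CO)[C@H:2](C)[N:8]1C(=O)C(F)(F)F`, the methylene carbon C5 is bonded to N6, which also carries a methyl group, and N8, bonded to N6, carries the trifluoroacetyl group. In the alkene, C2 bears a methyl group and C9 bears a hydroxymethyl group, and the double bond between them is drawn trans. The step drawn here, read from left to right, is a 1,3-dipolar cycloaddition of an azomethine imine to an alkene. Two bonds form, C5-C9 and N8-C2, and they close a five-membered ring of C5, N6, N8, C2 and C9. In the same step C5-N6 drops to a single bond, and C9-C2 drops to a single bond. The product keeps the two nitrogen atoms bonded to each other, with the methyl group on N6 and the trifluoroacetyl group on N8. The saddle point of this step has the exo shape. It was optimised, along with the minima on both sides, at B3LYP-D3(BJ)/def2-SVP in gas phase, and every other level named below is a single point on those structures. How high is the barrier on these structures, and what does it read when the basis set or the functional is exchanged? What becomes of the reaction energy? Here the level is B3LYP-D3(BJ)/def2-SVP in the gas phase, energies are told in electronic energy and a barrier is measured from the separated molecules, save where something else is named. The step carries a 3.1 kcal/mol barrier at B3LYP-D3(BJ)/def2-SVP in the gas phase, in electronic energy, above the separated molecules. For the step as a whole, the calculation finds a reaction energy of -46.8 kcal/mol at B3LYP-D3(BJ)/def2-SVP in the gas phase, in electronic energy, between the separate, relaxed molecules of the two sides. The first single point exchanges the basis set alone and uses B3LYP-D3(BJ)/6-31G(d). Here the step carries a 3.3 kcal/mol barrier at B3LYP-D3(BJ)/6-31G(d)//B3LYP-D3(BJ)/def2-SVP in the gas phase, in electronic energy, above the separated molecules. The two ends of the step are separated by a reaction energy of -46.3 kcal/mol at B3LYP-D3(BJ)/6-31G(d)//B3LYP-D3(BJ)/def2-SVP in the gas phase, in electronic energy, between the separate, relaxed molecules of the two sides. Going from B3LYP-D3(BJ)/def2-SVP to B3LYP-D3(BJ)/6-31G(d)//B3LYP-D3(BJ)/def2-SVP, in electronic energy in the gas phase, moves the barrier, counted from the separated molecules, by 0.2 kcal/mol: the two values count as about the same. The second single point, PBE0-D3(BJ)/def2-SVP, returns to the basis set of the optimisation and exchanges the functional. What is the barrier now? The step shows a 2.5 kcal/mol barrier at PBE0-D3(BJ)/def2-SVP//B3LYP-D3(BJ)/def2-SVP in the gas phase, in electronic energy, above the separated molecules. Its two ends are separated by a reaction energy of -55.2 kcal/mol at PBE0-D3(BJ)/def2-SVP//B3LYP-D3(BJ)/def2-SVP in the gas phase, in electronic energy, between the separate, relaxed molecules of the two sides. Going from B3LYP-D3(BJ)/def2-SVP to PBE0-D3(BJ)/def2-SVP//B3LYP-D3(BJ)/def2-SVP, in electronic energy in the gas phase, moves the barrier, counted from the separated molecules, by 0.6 kcal/mol: the two values count as about the same. The third single point, PBE0-D3(BJ)/def2-TZVP, retains the functional of the second and exchanges the basis set. What do the barrier and the reaction energy read there? The step shows an 8.3 kcal/mol barrier at PBE0-D3(BJ)/def2-TZVP//B3LYP-D3(BJ)/def2-SVP in the gas phase, in electronic energy, above the separated molecules. For the step as a whole, this single point yields a reaction energy of -47.9 kcal/mol at PBE0-D3(BJ)/def2-TZVP//B3LYP-D3(BJ)/def2-SVP in the gas phase, in electronic energy, between the separate, relaxed molecules of the two sides. Going from B3LYP-D3(BJ)/def2-SVP to PBE0-D3(BJ)/def2-TZVP//B3LYP-D3(BJ)/def2-SVP, in electronic energy in the gas phase, raises the barrier, counted from the separated molecules, by 5.2 kcal/mol.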